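The cyclopropyl member: `C[Si:2](C)(C)[CH2:8][C:6](C1CC1)=[O:3]>>C[Si:2](C)(C)[O:3][C:6](C1CC1)=[CH2:8]`. The methoxymethyl member: `COC[C:6](=[O:3])[CH2:8][Si:2](C)(C)C>>COC[C:6]([O:3][Si:2](C)(C)C)=[CH2:8]`. One class holds both reactions shown: taken from left to right as drawn, either one is a 1,3-shift of a silyl group from carbon to oxygen.

Same in both reactions: the reacting atoms, and how they are joined on each side. Left-hand side, either member: a ketone, with carbonyl carbon C6 double-bonded to O3, methylene carbon C8 bonded to C6, and a trimethylsilyl group bonded to C8 through Si2. Right-hand side, either member: a silyl enol ether, with Si2 on O3, O3 single-bonded to C6, and C6 double-bonded to C8, a terminal methylene here. Bond changes, told once for both: Si2-O3 forms, a bond the left-hand side lacks. Si2-C8 is lost. C8-C6 rises to a double bond. C6-O3 drops to a single bond. The one group changed is the group on C6. The cyclopropyl group is a three-membered carbon ring. In the cyclopropyl member, one ring carbon is the attachment point to C6. In the methoxymethyl member, the group on C6 is a methylene carbon carrying an ether oxygen, with a methyl on that oxygen. On both sides of each reaction, the group is bonded directly to C6, an atom whose bonds change.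

For both members the reaction energy is taken between the reactant and the product, each at its lowest located minimum, right-hand side less left-hand side; reaction energies are ranked with their signs, the more negative being the lower, and not ranked at 1.0 kcal/mol or less apart; gas phase and electronic energy are common to the four reaction energies; the four numbers rest on the structures optimised at B3LYP-D3(BJ)/def2-SVP. The reaction energies at B3LYP/def2-SVP are -7.0 kcal/mol (the cyclopropyl member) and -7.9 kcal/mol (the methoxymethyl member), 0.9 kcal/mol from each other: no lower member is named. At B3LYP-D3(BJ)/def2-SVP the cyclopropyl member shows a reaction energy of -5.8 kcal/mol, the methoxymethyl member one of -8.1 kcal/mol: the methoxymethyl member is lower in reaction energy by 2.3 kcal/mol. The difference, the methoxymethyl member's reaction energy less the cyclopropyl member's, is what a formal exchange would cost or give: the methoxymethyl member's reaction forwards together with the cyclopropyl member's backwards. As the level changes, the cyclopropyl member's reaction energy shifts by +1.2 kcal/mol, the methoxymethyl member's by -0.2 kcal/mol: the difference goes from -0.9 kcal/mol to -2.3 kcal/mol, a change of 1.4 kcal/mol. The count for this class covers 196 pairs built from 185 reactions: by size, reaction energies shift by 1.4 kcal/mol in the median and differences change by 0.6 kcal/mol; eight in ten differences change by no more than 1.4 kcal/mol; 156 pairs can be ranked at B3LYP/def2-SVP, and at B3LYP-D3(BJ)/def2-SVP the ranking is unchanged in 135, reversed in none and lost, as too close, in 21; this pair is one of the pairs counted for the class. On a further pair from this class, carry the difference at B3LYP/def2-SVP over unchanged; eight times out of ten the difference at B3LYP-D3(BJ)/def2-SVP lies within 1.4 kcal/mol of that; the lower member stays the lower in 135 of 156 pairs that can be ranked; one reaction energy alone shifts by 1.4 kcal/mol in the median, at least double the 0.6 kcal/mol of a difference; the 1.4 kcal/mol reflects how the differences scatter, not how accurate either level is. This pair's own difference changes by 1.4 kcal/mol between the two settings, within the rule's 1.4 kcal/mol; and a ranking is possible at B3LYP-D3(BJ)/def2-SVP (the methoxymethyl member lower) but not at B3LYP/def2-SVP.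

How often such an estimate holds was counted on some computed cases of the class; for further cases it may hold less often.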